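`C[C:9]1(C)[O:7][CH:4]=[C:3]1c1cccc(C(F)(F)F)c1>>C[C:9](C)=[C:3](c1cccc(C(F)(F)F)c1)[CH:4]=[O:7]`

`CCC(=O)[C:3]1=[CH:4][O:7][C:9]1(C)C>>CCC(=O)[C:3]([CH:4]=[O:7])=[C:9](C)C`

One class holds both reactions shown: taken from left to right as drawn, either one is a four-electron ring opening of a 2H-oxete.

Both reactions start from the same core: a four-membered ring of three carbons and one oxygen, with one double bond in the ring and two methyl groups on a single ring carbon. On the left-hand side of the 3-(trifluoromethyl)phenyl member and of the propanoyl member, C3 and C4 share the ring double bond, C4 carries a hydrogen and is bonded to O7, O7 is bonded to C9, and C9, which bears the two methyl groups, closes the ring back to C3. On the right-hand side of each, the ring is gone: an open chain stands there, with C4 as an aldehyde carbon and C9 as the far end of a carbon-carbon double bond to C3. O7-C9 breaks. O7-C4 rises to a double bond, C3-C9 rises to a double bond, and C4-C3 drops to a single bond.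

The one group that differs sits on C3. In the 3-(trifluoromethyl)phenyl member, C3 carries a benzene ring through one ring carbon, and the trifluoromethyl group stands meta to that carbon. In the propanoyl member, C3 carries the carbonyl carbon of the propanoyl group. On the left-hand side, this group stands on a ring carbon; on the right-hand side, it stands on the carbon joining the aldehyde carbon C4 to C9. On both sides it is on an atom whose bonds change, next to C4 and C9.

The four numbers rest on the structures optimised in the gas phase; both reaction energies are defined alike: the difference between the reactant and the product, each at its lowest located minimum, with the left-hand side subtracted; a difference of 1.0 kcal/mol or less is too close to call; above that, the lower reaction energy is the more negative or less positive one; only the medium changes; the reaction energies stay electronic and at B3LYP-D3(BJ)/def2-SVP.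

For the reaction energy in the gas phase the calculation returns -18.7 kcal/mol for the 3-(trifluoromethyl)phenyl member and -16.0 kcal/mol for the propanoyl member; the 3-(trifluoromethyl)phenyl member's reaction energy is the lower of the two, by 2.7 kcal/mol.

In a conductor-like polarizable continuum model of toluene the 3-(trifluoromethyl)phenyl member shows a reaction energy of -18.9 kcal/mol, the propanoyl member one of -16.5 kcal/mol; the two differ by 2.4 kcal/mol, with the 3-(trifluoromethyl)phenyl member the lower.

The difference, the propanoyl member's reaction energy less the 3-(trifluoromethyl)phenyl member's, is itself a reaction energy: that of a formal exchange, the propanoyl member's reaction run forwards and the 3-(trifluoromethyl)phenyl member's run backwards.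

Putting the conductor-like model of toluene in place of the gas phase shifts the 3-(trifluoromethyl)phenyl member's reaction energy by -0.2 kcal/mol and the propanoyl member's by -0.5 kcal/mol; the difference reads +2.7 kcal/mol in the gas phase and +2.4 kcal/mol in the conductor-like model of toluene and so changes by 0.3 kcal/mol.

For this class the count runs over 368 pairs, which draw on 264 reactions: the median sizes are 0.5 kcal/mol for the shift of a reaction energy and 0.3 kcal/mol for the change of a difference; in eight pairs out of ten the change stays at 0.6 kcal/mol or less; of 303 pairs with a lower member in the gas phase, that member is still the lower in the conductor-like model of toluene in 295, the other one in none, and the call is too close in 8; that count includes this pair.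

On a further pair from this class, take the difference as it stands in the gas phase and use that value in the conductor-like model of toluene: eight pairs out of ten stay within 0.6 kcal/mol; in 295 of the 303 ranked pairs the lower member stays the same; for a single reaction energy the median shift is 0.5 kcal/mol, above the difference's 0.3 kcal/mol yet under two times that; the 0.6 kcal/mol reflects how the differences scatter, not how accurate the continuum model is.

The rule, applied to this pair, misses by 0.3 kcal/mol, within the 0.6 kcal/mol allowed; the 3-(trifluoromethyl)phenyl member stays the lower member, in the gas phase and in the conductor-like model of toluene.

How often such an estimate holds was counted on some computed cases of the class; for further cases it may hold less often.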